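`CC(C)[C:3](=[CH2:7])[N-:8][N+:1]#[C:9]c1ccccc1>>CC(C)[C:3]1=[N:8][N:1]=[C:9](c2ccccc2)[CH2:7]1`

`c1ccc([C:9]#[N+:1][N-:8][C:3](c2cccnc2)=[CH2:7])cc1>>c1ccc([C:9]2=[N:1][N:8]=[C:3](c3cccnc3)[CH2:7]2)cc1`

The pair shown is made of two reactions of a single class: each time, from left to right as drawn, a 1,5-electrocyclisation of an N-vinyl nitrile imine.

The one change between the two structures is the group on C3: the isopropyl member carries an isopropyl group there, bound through its central carbon, and the 3-pyridyl member carries a pyridine ring, bound through the ring carbon two bonds from the ring nitrogen. On the left-hand side of each reaction stands an open chain of five atoms: C7, C3, N8, N1 and C9. C7 is a methylene end, double-bonded to C3. N8 carries a formal negative charge and N1 a formal positive charge, and N1 is triple-bonded to C9, which bears a phenyl ring. On the right-hand side the two ends of that chain are joined: the five atoms make up a neutral five-membered ring, with C7 as a ring methylene between C3 and C9. The new bond is C9-C7, the one bond that forms, and no pair of atoms loses its connection. C3-C7 drops to a single bond. N8-C3 rises to a double bond. C9-N1 drops to a double bond. The two formal charges are gone from the right-hand side. The varied group stands on C3 on both sides: directly on an atom whose bonds change, and that atom is next to C7, one end of the new bond.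

Only the medium changes; the reaction energies stay electronic and at B3LYP-D3(BJ)/def2-SVP; two reaction energies within 1.0 kcal/mol of each other are too close to call; otherwise the more negative one is named as the lower; the structures of reactants and products were optimised once, in the gas phase, and both media use them; for both members the reaction energy is taken between the reactant and the product, each at its lowest located minimum, right-hand side less left-hand side. In the gas phase the isopropyl member shows a reaction energy of -39.9 kcal/mol, the 3-pyridyl member one of -41.9 kcal/mol, so that the 3-pyridyl member lies 2.0 kcal/mol lower. Taken in a conductor-like polarizable continuum model of acetonitrile, the reaction energy is -44.3 kcal/mol in the isopropyl member's case and -45.1 kcal/mol in the 3-pyridyl member's: a difference of 0.8 kcal/mol, too close to call. Subtracting the isopropyl member's reaction energy from the 3-pyridyl member's gives the energy of a formal exchange: the 3-pyridyl member's reaction forwards, the isopropyl member's backwards. Putting the conductor-like model of acetonitrile in place of the gas phase shifts the isopropyl member's reaction energy by -4.4 kcal/mol and the 3-pyridyl member's by -3.2 kcal/mol; the difference was -2.0 kcal/mol and becomes -0.8 kcal/mol: a change of 1.2 kcal/mol. For this class the count runs over 86 pairs, which draw on 59 reactions: 0.5 kcal/mol is the median size of a difference's change, 3.5 kcal/mol that of a reaction energy's shift; in eight pairs out of ten the change is 1.0 kcal/mol or less; ranking is possible in the gas phase for 54 pairs: in the conductor-like model of acetonitrile the ranking comes out the same in 44, opposite in none, too close to call in 10; this pair was itself counted for the class. If a pair is a new one of this class, the difference in the conductor-like model of acetonitrile can be put equal to the one in the gas phase, a rule that is off by 1.0 kcal/mol or less eight times out of ten; the ranking is kept in 44 of 54 ranked pairs; for a single reaction energy the median shift is 3.5 kcal/mol: at least twice a difference's 0.5 kcal/mol; agreement between the two settings is counted; the accuracy of the continuum model is a separate matter. This pair's own difference changes by 1.2 kcal/mol between the two settings, outside the rule's 1.0 kcal/mol; and a ranking is possible in the gas phase (the 3-pyridyl member lower) but not in the conductor-like model of acetonitrile.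

How often such an estimate holds was counted on some computed cases of the class; for further cases it may hold less often.

With the geometries unchanged, a better level, ωB97M-V/def2-TZVP, gives gas-phase reaction energies of -51.3 kcal/mol for the isopropyl member and -52.4 kcal/mol for the 3-pyridyl member.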